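Which bonds have to be made and broken, named by their atom labels, in `C/[C:4](C[C:2](=O)[OH:5])=[CH:3]/N>>C[C:4]1([CH:3](N)[OH:5])C[C:2]1=O`? This step is classed by the bonds that change in it: a carbon-carbon bond forms, a carbon-oxygen bond forms, a carbon-oxygen bond breaks and a carbon-carbon double bond becomes a single bond; the other members are steps that start from one molecule, taken from a public data set and computed anew, that share this pattern. Of a structure only the changing bonds, and which of them have an atom in common, decide on membership; 10 non-hydrogen atoms is the largest member's size.

What does the reactant carry at its reacting atoms? It is an open-chain carboxylic acid with an amino group on a carbon-carbon double bond. C4 carries a methyl group and a methylene group, and the double bond joins it to C3. C3 carries the amino group and one hydrogen. The methylene group links C4 to C2, the carbon of the acid group, and C2 bears a carbonyl oxygen and the hydroxyl oxygen O5.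

Which labelled bonds change? C2-C4 forms, C3-O5 forms, C2-O5 breaks, and C4-C3 drops to a single bond. At the saddle point, C2, O5, C3 and C4 make up a ring of four atoms.

What is new in the product? A ring of three carbon atoms is new: C2, C4 and the methylene carbon. C2 is now a ketone carbon, C4 bears the methyl group and C3, and C3 bears the amino group and O5 as a hydroxyl group.

In this class one molecule passes through the saddle point; level, geometries and harmonic frequencies: B3LYP-D3(BJ)/def2-SVP, gas phase; both barriers count from the minimum at the reactant end of the path. Zero-point energy is what a molecule's vibrations keep at absolute zero; a barrier takes in its change from starting point to saddle point. This step has an electronic barrier of 77.6 kcal/mol; with zero-point energy it stands at 75.4 kcal/mol: a correction of -2.2 kcal/mol. -2.5 kcal/mol is the median correction over 120 of the class's steps, and -3.4 kcal/mol to -1.7 kcal/mol holds four in five of them; the step told here lies inside that range. A margin of 0.9 kcal/mol around the electronic barrier less 2.5 kcal/mol took in at least four in five of these steps: keep it for a further step. 77.6 kcal/mol less 2.5 kcal/mol leaves 75.1 kcal/mol; computed: 75.4 kcal/mol; the gap, 0.3 kcal/mol, lies inside the margin.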